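A forecaster working blind could see the structures of the step and the bonds that change in it, and nothing that a calculation yields: no energy, no length, no bond order. The step as drawn is `C[C:7](C)=[CH:6][N+](=O)[O-].Fc1c(F)c(F)c([C:8](=[O:9])[O:10][OH:5])c(F)c1F>>C[C:7]1(C)[C@@H:6]([N+](=O)[O-])[O:5]1.Fc1c(F)c(F)c([C:8]([OH:9])=[O:10])c(F)c1F`. As drawn, from left to right, this step is an epoxidation of an alkene by a peracid (the Prilezhaev reaction). Partner A is `C[C:7](C)=[CH:6][N+](=O)[O-]`, which bears C6 and C7, and partner B is `[O:9]=[C:8]([O:10][OH:5])c1c(F)c(F)c(F)c(F)c1F`, which bears H5, O5, C8, O9 and O10. Partner A has a double bond between C6 and C7. C6 bears one hydrogen and the nitro group, and C7 bears two methyl groups. In partner B, C8 stands on a pentafluorophenyl ring, with a double bond to O9 and a single bond to O10; O10 is joined to O5, and O5 carries H5. The drawing fixes the bookkeeping: C7-O5, C6-O5 and H5-O9 form, while O5-H5 and O5-O10 break. The products are a three-membered ring of two carbons and one oxygen, still bearing the nitro group and the two methyl groups, and a carboxylic acid that keeps the pentafluorophenyl ring.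

The forecaster reasoned that the nitro group on C6 would make the alkene a weaker nucleophile toward the electrophilic oxygen. It reasoned that the two methyl groups on C7 should partly compensate by donation. The forecaster expected the pentafluorophenyl ring to make the peroxy oxygen a very good electrophile and the departing carboxylate a very good leaving group, which should pull the barrier back down. The forecaster balanced these effects and expected a barrier above that for an electron-rich alkene. The forecaster reasoned that the pi density should sit mainly on C6. O5 should therefore bond to C6 first, and C7-O5 should be the longer of the two forming bonds. O5-O10 should be clearly stretched but still unbroken. The forecaster reasoned that the deactivated alkene should shift the transition state toward product. It concluded that bond formation should remain incomplete and that the transition state should be central.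

How high is the barrier? The level is ωB97M-V/def2-TZVP//B3LYP-D3(BJ)/def2-SVP in the gas phase, the energies are given in electronic energy and a barrier is counted from the complex of the two partners, unless something else is named. On the geometries optimised at B3LYP-D3(BJ)/def2-SVP, the saddle point's and those of the minima on both sides, the barrier in electronic energy above the complex of the two partners in the gas phase comes to 23.2 kcal/mol at B3LYP-D3(BJ)/def2-SVP, 33.6 kcal/mol at M06-2X/6-311+G(d,p), 24.1 kcal/mol at PBE0-D3(BJ)/def2-TZVP, 30.6 kcal/mol at ωB97X-D/def2-TZVP and 30.9 kcal/mol at ωB97M-V/def2-TZVP. The blind forecast of 20.0 kcal/mol for the barrier in electronic energy above the complex of the two partners at ωB97M-V/def2-TZVP//B3LYP-D3(BJ)/def2-SVP in the gas phase came out 10.9 kcal/mol too low. For the overall step the calculation has a reaction energy of -57.9 kcal/mol in electronic energy between the minima at the two ends of the path at ωB97M-V/def2-TZVP//B3LYP-D3(BJ)/def2-SVP in the gas phase. Reaching the saddle point deforms both partners, and the electronic distortion energy of partner A at B3LYP-D3(BJ)/def2-SVP in the gas phase, 2.9 kcal/mol, is smaller than that of partner B, 29.6 kcal/mol. The two distorted partners then meet with an electronic interaction energy of -19.5 kcal/mol between the two distorted partners at the transition state at B3LYP-D3(BJ)/def2-SVP in the gas phase. For the frontier orbitals of the two partners, the gap from the HOMO of partner A to the LUMO of partner B at B3LYP-D3(BJ)/def2-SVP, 5.4 eV, and the gap from the HOMO of partner B to the LUMO of partner A at B3LYP-D3(BJ)/def2-SVP, 5.5 eV, are about the same.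

What does the saddle point look like? It carries a single imaginary frequency of 496i cm-1, and the path runs in one stage. C6-O5 makes up 49% of the stretching of the several forming and breaking bonds in the imaginary mode, and O5-O10 makes up 31% of the stretching of the several forming and breaking bonds in the imaginary mode. The optimised structure has C6-O5 at 1.88 Å at the transition state, set against C6-O5 at 1.38 Å at the product end of the path. The other carbon-oxygen contact shows C7-O5 at 1.45 Å, set against C7-O5 at 2.26 Å at the transition state. The forecast of 2.30 Å for C7-O5 came out 0.04 Å too long, which counts as a hit. The peroxide link runs from O5-O10 at 1.43 Å at the reactant end of the path to O5-O10 at 1.87 Å at the transition state. The forecast of 1.85 Å for O5-O10 came out 0.02 Å too short, which counts as a hit. Around H5, O5-H5 at the transition state, 1.01 Å, is shorter than H5-O9, 1.65 Å.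

How far has each bond come at this point, and what happens to the oxygens of the acid? The charges are IAO charges and the bond orders are of Wiberg's kind, in the IAO basis, at B3LYP-D3(BJ)/def2-SVP. The oxygen joined to O5 has -0.17 e on O10 at the reactant end of the path and -0.33 e on O10 at the transition state. The carbonyl oxygen has -0.41 e on O9 at the reactant end of the path and -0.49 e on O9 at the transition state. On the carbon side, the bond order of C7-O5 at the transition state, 0.20, is smaller than that of C6-O5, 0.41. C6-O5 has made 42% of its change in bond order at the transition state, and C7-O5 has made 23% of its change in bond order. For the bonds at oxygen and hydrogen, O5-O10 has made 52% of its change in bond order, and O5-H5 has made 5% of its change in bond order. H5-O9 has made 18% of its change in bond order. Around H5, along the path H5-O9 and O5-H5 change together. On average the several forming and breaking bonds stand at 28% of their change in bond order at the transition state, with a synchronicity of 0.67 at the transition state. As to the place of the saddle point on the path, the blind forecast that the transition state would be central does not hold: the saddle point is early.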